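In the reactant `C[C:7](=O)[CH:8](C)[CH:6]=[C:4]=O`, C8 bears a methyl group, a hydrogen and two carbon substituents. One of them is the acetyl carbon C7, which carries its own methyl group and a carbonyl oxygen. The other is C6, the outer carbon of a cumulated unit in which C6 is doubly bonded to C4 and C4 is doubly bonded to oxygen.

What has to happen to reach `C[C:7](=O)[CH:6]1[C:4](=O)[CH:8]1C`? C8-C4 forms. C7-C6 forms. C8-C7 breaks. C6-C4 drops to a single bond. The product holds a ring of three carbons, C6, C4 and C8, with the carbonyl oxygen still on C4, the acetyl group now on C6 and the methyl group still on C8.

What would one expect from the drawings alone? The forecaster reasoned that the acetyl carbon C7 should be drawn to C6, and that C8 should be drawn to C4 once its bond to C7 loosens. It reasoned that a carbon-carbon single bond must be given up, that the cumulated unit must be destroyed and that a small ring with a carbonyl inside it should lie above the open form, so the step should be costly. The forecaster thought the methyl group on C8 and the carbonyl on C7 would help somewhat. The step was expected to run toward a product of greater energy, so the saddle point should look like the product and come late. The forecaster pictured the acetyl shift going ahead, with C7-C6 growing as C8-C7 stretches, and expected C8-C4 to close only once the shift was largely done, so that the path would run in two stages over a single saddle.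

Two conventions are needed from here on. For the energies, the level is B3LYP-D3(BJ)/def2-SVP in the gas phase and the energies are given in electronic energy, unless something else is named; a barrier is counted from the minimum at the reactant end of the path. For the bonds, the bond orders are of Wiberg's kind, in the IAO basis.

Where do the four reacting atoms stand near the start of the stretch? The two contacts to watch are those from C8 to C4 and from C7 to C6, beside the bond that still ties the acetyl group to C8: at 3% of the stretch of the path in which the bonds change the electronic energy at B3LYP-D3(BJ)/def2-SVP in the gas phase is 34.5 kcal/mol above the minimum at the reactant end of the path, with C8-C4 at 2.13 Å (bond order 0.14), C7-C6 at 2.12 Å (0.10), C8-C7 at 1.48 Å (0.96).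

The next thing to look at is the top of the path, where C4, C6, C7 and C8 make up a ring of four atoms. There all three bonds can be read side by side: at 54% of that stretch the energy is 76.4 kcal/mol, with C8-C4 at 1.60 Å (bond order 0.72), C7-C6 at 1.73 Å (0.61), C8-C7 at 1.69 Å (0.65).

How high is that top? The path's own value is a barrier of 76.4 kcal/mol in electronic energy above the minimum at the reactant end of the path at B3LYP-D3(BJ)/def2-SVP in the gas phase. A single-point energy on the same geometries yields a barrier of 76.3 kcal/mol in electronic energy above the minimum at the reactant end of the path at ωB97M-V/def2-TZVP//B3LYP-D3(BJ)/def2-SVP in the gas phase. On the height, the blind forecast of 45.0 kcal/mol for the barrier in electronic energy above the minimum at the reactant end of the path at B3LYP-D3(BJ)/def2-SVP in the gas phase lies 31.4 kcal/mol under the calculated value.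

Where on the way does the saddle point fall? The blind forecast that the transition state would be late does not hold: judged by how far the bond changes have come, the transition state is central.

In what sequence do the bonds change? For the ring closure and the bond that is given up, along the path C8-C4 changes before C8-C7. Between the two new bonds, the blind forecast that C7-C6 would change before C8-C4 along the path has the numbers leaning against it: they put C8-C4 ahead at the saddle point, though not by enough on every measure for a firm call.

That leaves the number of stages: the forecast that the path would run in two stages does not hold: along the path the bonds change in one stage.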